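Two structures stand on the page, and one drawn step joins them: `CC[S:4]C.Fc1ccc([C:8](=[O:5])[O:7][OH:2])cc1>>CC[S@:4](C)=[O:2].Fc1ccc([C:8]([OH:5])=[O:7])cc1`. The forecaster thought that the lone pairs on S4 would reach for O2 and push electron density into the antibonding orbital of O2-O7. It reasoned that this bond would lengthen and break, and that H2 would pass to O5 of the same molecule.

As drawn, from left to right, this step is an oxidation of a sulfide or thiophene at sulfur by a peracid.

Partner A is `CC[S:4]C`, which bears S4, and partner B is `[O:5]=[C:8]([O:7][OH:2])c1ccc(F)cc1`, which bears H2, O2, O5, O7 and C8.

The forecaster argued that the fluorine on the ring should make partner B a slightly stronger electrophile. It reasoned that the ethyl and methyl groups would make S4 a better nucleophile. The forecaster judged that a weak oxygen-oxygen bond would be traded for a very strong sulfur-oxygen bond. It concluded that the step should release a great deal of energy and that the transition state should therefore be early. At that point O2-O7 should be stretched only partway, and H2 should still sit on O2 with a mere contact to O5. The forecaster guessed a length for each of those two bonds and a height for the barrier.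

What has to be known before any of that can be tested? The shape of the path comes ahead of everything else. The path has a single stage. The saddle point carries a single imaginary frequency of 308i cm-1.

Which way can electrons flow between the two molecules? The calculation places the HOMO of partner A at -5.9 eV at B3LYP-D3(BJ)/def2-SVP and the LUMO of partner B at -1.9 eV at B3LYP-D3(BJ)/def2-SVP. The gap from the HOMO of partner B to the LUMO of partner A at B3LYP-D3(BJ)/def2-SVP, 8.7 eV, is larger than the gap from the HOMO of partner A to the LUMO of partner B at B3LYP-D3(BJ)/def2-SVP, 3.9 eV.

Orbitals of the separate molecules say nothing yet about the saddle point, so the next thing to ask is where charge has gone there. The charges are IAO charges and the bond orders are of Wiberg's kind, in the IAO basis, at B3LYP-D3(BJ)/def2-SVP. Partner A has given up 0.42 e of charge at the transition state, and partner B has taken up 0.42 e of charge at the transition state. Which atoms carry that change? The sulfur starts as S4 with a charge of 0.12 e at the reactant end of the path and stands beside S4 with a charge of 0.39 e at the transition state. At the far end of the peroxide link, the computed structures have O7 with a charge of -0.18 e at the reactant end of the path, beside O7 with a charge of -0.34 e at the transition state.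

Now the distances, one bond at a time. The peroxide link starts with O2-O7 measuring 1.42 Å at the reactant end of the path, and the saddle point has O2-O7 measuring 1.80 Å at the transition state. The forecast of 1.85 Å for O2-O7 came out 0.05 Å too long, which counts as a hit.

What gap does the hydrogen still face on its way to the carbonyl oxygen? The optimised structure has H2-O5 measuring 1.69 Å. The forecast of 1.75 Å for H2-O5 came out 0.06 Å too long, which counts as a hit.

Two distances remain to be checked. The same structure has S4-O2 measuring 2.19 Å and O2-H2 measuring 1.00 Å. For scale, the path ends with S4-O2 measuring 1.53 Å at the product end of the path.

Distances alone leave a question open: how much of each bond's change has happened at the saddle point? O2-O7 stands at 45% of its change in bond order at the transition state, and S4-O2 stands at 34% of its change in bond order. H2-O5 stands at 19% of its change in bond order, and O2-H2 stands at 2% of its change in bond order. The four forming and breaking bonds have made 25% of their change in bond order on average. The blind forecast that the transition state would be early holds: the saddle point is early.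

In what sequence do the bonds move? Along the way, along the path H2-O5 lags behind S4-O2, and along the path H2-O5 lags behind O2-O7. Along the path H2-O5 and O2-H2 change together.

And which atoms actually travel in the motion across the saddle point? Of the stretching of the four forming and breaking bonds in the imaginary mode, S4-O2 makes up 53%, and of the stretching of the four forming and breaking bonds in the imaginary mode, O2-O7 makes up 45%.

The acid group needs a check of its own, since its carbon and two oxygens change their bonding as drawn. The transition state has an O7-C8 bond order of 1.28 at the transition state and a C8-O5 bond order of 1.58.

That settles the structure, and the energies remain. They need a convention: energies are given in electronic energy with zero-point energy at ωB97M-V/def2-TZVP//B3LYP-D3(BJ)/def2-SVP in the gas phase, unless something else is named, and a barrier is counted from the separated molecules. Across the whole step, the two sides stand apart by a -44.9 kcal/mol reaction energy in electronic energy with zero-point energy between the separate, relaxed molecules of the two sides at ωB97M-V/def2-TZVP//B3LYP-D3(BJ)/def2-SVP in the gas phase.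

Does a continuum around the molecules move the climb? Going from the gas phase to a conductor-like polarizable continuum model of acetonitrile at B3LYP-D3(BJ)/def2-SVP, in electronic energy, lowers the barrier, counted from the separated molecules, by 2.2 kcal/mol. The second model of that medium needs its own entry: going from the gas phase to the SMD (solvation model based on density) continuum model of acetonitrile at B3LYP-D3(BJ)/def2-SVP, in electronic energy, moves the barrier, counted from the separated molecules, by 1.0 kcal/mol, which counts as about the same.

How high, then, is the barrier, and how much does the answer depend on the functional? Keeping the structures of the saddle point and of the minima on both sides as B3LYP-D3(BJ)/def2-SVP gave them, the barrier in electronic energy with zero-point energy above the separated molecules in the gas phase is 2.6 kcal/mol at B3LYP-D3(BJ)/def2-SVP, 3.3 kcal/mol at B3LYP-D3(BJ)/def2-TZVP, 16.5 kcal/mol at M06-2X/def2-TZVP, 10.8 kcal/mol at ωB97X-D/6-311+G(d,p) and 13.3 kcal/mol at ωB97M-V/def2-TZVP. The blind forecast of 12.0 kcal/mol for the barrier in electronic energy with zero-point energy above the separated molecules at ωB97M-V/def2-TZVP//B3LYP-D3(BJ)/def2-SVP in the gas phase came out 1.3 kcal/mol too low, which counts as a hit.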